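Take the reaction as drawn: `CCC[C:1]#[N+:8][S-:7].c1cncc([C:4]#[CH:3])c1>>CCC[c:1]1[n:8][s:7][c:4](-c2cccnc2)[cH:3]1`. Look at the left side with me. C1 carries a propyl group and is joined to N8, and N8 is joined to S7, with a formal positive charge on N8 and a formal negative charge on S7. In the other molecule, C3 carries a hydrogen, and C4 carries a pyridine ring. What has to happen? Two bonds form: C1-C3 and S7-C4. That closes a five-membered ring of C1, N8, S7, C4 and C3, with the propyl group on C1 and the pyridine ring on C4.

The step drawn here, read from left to right, is a 1,3-dipolar cycloaddition of a nitrile sulfide to an alkyne.

You have one saddle point here. It was optimised, along with the minima on both sides, at B3LYP-D3(BJ)/def2-SVP in gas phase. Every other level you will meet in this case is a single point on those geometries. So there are two questions for you. How high is the barrier, and what is the reaction energy? And how far does each number differ from one level to the next?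

Barriers are counted from the separated molecules; unless something else is named they are given in electronic energy, in the gas phase, at B3LYP-D3(BJ)/def2-SVP. The step has a barrier in electronic energy above the separated molecules at B3LYP-D3(BJ)/def2-SVP in the gas phase that comes to 5.8 kcal/mol. From the two ends of the arrow, the calculation gives a reaction energy of -80.3 kcal/mol in electronic energy between the separate, relaxed molecules of the two sides at B3LYP-D3(BJ)/def2-SVP in the gas phase.

Now walk through the single points, one functional after another, and within each functional one basis set after another. You begin with a barrier in electronic energy above the separated molecules at B3LYP/def2-SVP//B3LYP-D3(BJ)/def2-SVP in the gas phase that comes to 13.5 kcal/mol. Beside it stands a reaction energy of -71.9 kcal/mol in electronic energy between the separate, relaxed molecules of the two sides at B3LYP/def2-SVP//B3LYP-D3(BJ)/def2-SVP in the gas phase. What is the shift for the barrier? Going from B3LYP-D3(BJ)/def2-SVP to B3LYP/def2-SVP//B3LYP-D3(BJ)/def2-SVP, in electronic energy in the gas phase, raises the barrier, counted from the separated molecules, by 7.7 kcal/mol.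

Change the basis set and you have a barrier in electronic energy above the separated molecules at B3LYP/6-31G(d)//B3LYP-D3(BJ)/def2-SVP in the gas phase that comes to 13.8 kcal/mol. The two ends of the arrow now give a reaction energy of -72.2 kcal/mol in electronic energy between the separate, relaxed molecules of the two sides at B3LYP/6-31G(d)//B3LYP-D3(BJ)/def2-SVP in the gas phase. And the shift? Going from B3LYP-D3(BJ)/def2-SVP to B3LYP/6-31G(d)//B3LYP-D3(BJ)/def2-SVP, in electronic energy in the gas phase, raises the barrier, counted from the separated molecules, by 8.0 kcal/mol.

Keep that basis set and change the functional: the step shows a barrier in electronic energy above the separated molecules at M06-2X/6-31G(d)//B3LYP-D3(BJ)/def2-SVP in the gas phase that comes to 11.2 kcal/mol. With it comes a reaction energy of -81.0 kcal/mol in electronic energy between the separate, relaxed molecules of the two sides at M06-2X/6-31G(d)//B3LYP-D3(BJ)/def2-SVP in the gas phase. How far is that from where you started? Going from B3LYP-D3(BJ)/def2-SVP to M06-2X/6-31G(d)//B3LYP-D3(BJ)/def2-SVP, in electronic energy in the gas phase, raises the barrier, counted from the separated molecules, by 5.4 kcal/mol.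

The last functional comes with two basis sets. With the first of them you find a barrier in electronic energy above the separated molecules at ωB97X-D/6-311+G(d,p)//B3LYP-D3(BJ)/def2-SVP in the gas phase that comes to 12.4 kcal/mol. Next to it is a reaction energy of -80.9 kcal/mol in electronic energy between the separate, relaxed molecules of the two sides at ωB97X-D/6-311+G(d,p)//B3LYP-D3(BJ)/def2-SVP in the gas phase. Its shift you can state at once: going from B3LYP-D3(BJ)/def2-SVP to ωB97X-D/6-311+G(d,p)//B3LYP-D3(BJ)/def2-SVP, in electronic energy in the gas phase, raises the barrier, counted from the separated molecules, by 6.6 kcal/mol.

The second basis set brings you to a barrier in electronic energy above the separated molecules at ωB97X-D/def2-TZVP//B3LYP-D3(BJ)/def2-SVP in the gas phase that comes to 12.8 kcal/mol. For the two ends of the arrow you now have a reaction energy of -83.1 kcal/mol in electronic energy between the separate, relaxed molecules of the two sides at ωB97X-D/def2-TZVP//B3LYP-D3(BJ)/def2-SVP in the gas phase. One shift remains: going from B3LYP-D3(BJ)/def2-SVP to ωB97X-D/def2-TZVP//B3LYP-D3(BJ)/def2-SVP, in electronic energy in the gas phase, raises the barrier, counted from the separated molecules, by 7.1 kcal/mol.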